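`c1ccc(C[C@H:4]2[CH:1]=[CH:8][CH2:6]2)cc1>>c1ccc(C/[CH:4]=[CH:1]/[CH:8]=[CH2:6])cc1`

`CC(C)(C)O[C@H:4]1[CH:1]=[CH:8][CH2:6]1>>CC(C)(C)O/[CH:4]=[CH:1]/[CH:8]=[CH2:6]`

Read from left to right, both reactions drawn here are of one class: each is an electrocyclic ring opening of a cyclobutene.

The single change between the two structures is the group on C4: the benzyl member carries a benzyl group there, the tert-butoxy member a tert-butoxy group. Each reactant is a cyclobutene with one substituent, its ring made of four carbon atoms. Around that ring, C4 is bonded to C1, C1 is doubly bonded to C8, C8 is bonded to the methylene carbon C6, and C6 is bonded back to C4. The same bond changes apply to both members. The ring bond C4-C6 breaks. C4-C1 rises to a double bond, C8-C6 rises to a double bond, and C1-C8 drops to a single bond. The changed group thus stands directly on a reacting atom, C4, an end of the breaking bond. In the benzyl member, a methylene carbon links C4 to a phenyl ring. In the tert-butoxy member, an oxygen atom links C4 to a carbon bearing three methyl groups. The products are open-chain conjugated dienes, drawn trans about C4-C1, with C6 as a terminal methylene group and the group of each member still on C4.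

A gap is called only where it is larger than 1.0 kcal/mol; every barrier below is computed at B3LYP-D3(BJ)/def2-SVP in the gas phase; no structure is optimised anew for the other kind of energy: geometries and harmonic frequencies are those of B3LYP-D3(BJ)/def2-SVP; a barrier means, for both members, the height above the reactant at its lowest located minimum; a zero-point-corrected energy holds the electronic energy and the zero-point energy of the harmonic vibrations.

The benzyl member's barrier stands at 33.4 kcal/mol and the tert-butoxy member's at 23.4 kcal/mol in electronic energy; the tert-butoxy member's is the lower by 10.0 kcal/mol.

In the zero-point-corrected energy, the benzyl member has a barrier of 31.4 kcal/mol and the tert-butoxy member one of 21.8 kcal/mol; between the two lies a gap of 9.6 kcal/mol, the tert-butoxy member being the lower.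

Going from electronic energy to the zero-point-corrected energy, the barrier of the benzyl member moves by -2.0 kcal/mol, that of the tert-butoxy member by -1.6 kcal/mol; with its sign, as the tert-butoxy member's barrier less the benzyl member's, the gap reads -10.0 kcal/mol and then -9.6 kcal/mol: a move of 0.4 kcal/mol.

Across 177 counted pairs of 120 reactions in this class, a single barrier moves by a median of 1.8 kcal/mol, the gap of a pair by a median of 0.1 kcal/mol, signs left aside; eight of ten gaps keep within 0.3 kcal/mol; among the 110 pairs with a called gap in electronic energy the order is the same in the zero-point-corrected energy for 109, the other way round for none and too close to call for 1; this pair is among those counted.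

With a further pair of the class in view, the gap in the zero-point-corrected energy is estimated as the gap in electronic energy, plus or minus 0.3 kcal/mol in eight cases of ten; a single barrier is another matter: its median move, 1.8 kcal/mol, is at least twice the gap's, 0.1 kcal/mol; how true the harmonic treatment is lies outside these numbers.

Worked on this pair: a move of 0.4 kcal/mol, beyond the 0.3 kcal/mol that eight of ten keep; and the order stands: the lower barrier is the tert-butoxy member's in electronic energy and in the zero-point-corrected energy.

How often such an estimate holds was counted on some computed cases of the class; for further cases it may hold less often.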